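What does this step do to its atoms, and how much does its barrier depend on the kind of calculation behind it?

Let us begin with the groups on the reacting atoms, reading them from the reaction as drawn: `N#C[C:9]#[N+:2][O-:3].CO/[CH:8]=[CH:6]/C#N>>CO[C@H:8]1[O:3][N:2]=[C:9](C#N)[C@@H:6]1C#N`. As drawn, from left to right, this step is a 1,3-dipolar cycloaddition of a nitrile oxide to an alkene.

The nitrile oxide is a chain of atoms. A cyano group stands on C9, C9 is triply bonded to N2, and N2 carries O3. As drawn, N2 bears a formal positive charge and O3 a formal negative charge. C9 has no neighbour beyond the cyano group and N2, and O3 has no neighbour beyond N2.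

The alkene has one substituent on each carbon of its double bond. C8 bears a methoxy group and one hydrogen, and C6 bears a cyano group and one hydrogen. The methoxy group and the cyano group are drawn trans to each other across C6-C8.

The labels tell us which end of the nitrile oxide goes to which end of the alkene. C9, with its cyano group, bonds to C6, which has a cyano group of its own, and O3 bonds to C8, the carbon with the methoxy group. Two bonds form, C9-C6 and O3-C8. C6-C8 drops to a single bond, and C9-N2 drops to a double bond.

The product has a new five-membered ring of O3, N2, C9, C6 and C8, and it carries no formal charges. C8 now bears O3, its methoxy group and its hydrogen, and C6 bears C9, its cyano group and its hydrogen. C9 bears C6 and its cyano group, with a double bond to N2. C8 and C6 are both drawn as stereocentres.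

Geometries from B3LYP-D3(BJ)/def2-SVP; on them electronic energies in the gas phase, barriers from the separated molecules. From B3LYP-D3(BJ)/def2-SVP to B3LYP-D3(BJ)/def2-TZVP this step's barrier goes from 10.9 kcal/mol to 12.5 kcal/mol: by +1.6 kcal/mol. For that change the class's median is +2.9 kcal/mol over 1,453 steps computed alike; eight of ten lie between +2.1 kcal/mol and +4.0 kcal/mol; this step lies under the lower end of that span. Add the class's median to a barrier at B3LYP-D3(BJ)/def2-SVP: in eight of ten or more of these steps the sum lay within 1.1 kcal/mol of the barrier at B3LYP-D3(BJ)/def2-TZVP; on a next step of the class allow for as much. Tried on this step: 13.8 kcal/mol expected, 12.5 kcal/mol found at B3LYP-D3(BJ)/def2-TZVP: off by 1.3 kcal/mol, outside the allowance.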